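`C/[CH:7]=[N+:2](/C)[O-:4].CS(=O)(=O)/[N:3]=[CH:8]/C`

The bonds to be made and broken lie among C7, N2, O4, N3 and C8 in this reaction: `C/[CH:7]=[N+:2](/C)[O-:4].CS(=O)(=O)/[N:3]=[CH:8]/C>>CS(=O)(=O)[N:3]1[O:4][N:2](C)[C@H:7](C)[C@H:8]1C`.

As drawn, from left to right, this step is a 1,3-dipolar cycloaddition of a nitrone to an imine. This way round is one of two ways in which these two partners could add; calculation alone does not settle which way such partners take in an experiment.

What does each molecule bring? In the nitrone, C7 bears a methyl group and a hydrogen and is double-bonded to N2. N2 carries a methyl group, a positive formal charge and O4, and O4 carries the negative formal charge. In the imine, C8 bears a methyl group and a hydrogen and is double-bonded to N3, and N3 bears the methylsulfonyl group.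

Which bonds change? C7-C8 forms and joins the two carbon atoms. O4-N3 forms and joins the oxygen of the nitrone to the nitrogen of the imine. C7-N2 drops to a single bond, and C8-N3 drops to a single bond.

What is new in the product? The two new bonds close a five-membered ring of N3, O4, N2, C7 and C8. N3 now bears O4 beside its methylsulfonyl group, and the formal charges on N2 and O4 are gone.

Electronic energies in the gas phase, barriers from the separated molecules; both levels on geometries from B3LYP-D3(BJ)/def2-SVP. The barrier of this step: 21.1 kcal/mol at M06-2X/def2-TZVP; 19.3 kcal/mol at ωB97M-V/def2-TZVP; the move, -1.8 kcal/mol. Over 65 steps of the class, computed alike, that change has a median of -0.7 kcal/mol; its middle eight tenths run from -1.1 kcal/mol to -0.3 kcal/mol: this step lies under the lower end of that span. The ωB97M-V/def2-TZVP barrier of a next step computed alike is estimated from its M06-2X/def2-TZVP barrier by adding the class's median, and 0.4 kcal/mol is the allowance: eight of ten or more of the counted steps lay inside. On this step itself the barrier at M06-2X/def2-TZVP lies 1.8 kcal/mol from the one at ωB97M-V/def2-TZVP; the median added brings it to 20.4 kcal/mol, 1.1 kcal/mol away: outside the allowance. This step does not belong to the 65 steps counted.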